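`O=C[C:9](C=O)=[S+:8][O-:5].FC(F)(F)[C:2]#[CH:3]`

The question is which number deserves the name "barrier" for this step. The ring in which the bonds change holds five atoms, C9, S8 and O5 of one molecule and C2 and C3 of the other, in the reaction `O=C[C:9](C=O)=[S+:8][O-:5].FC(F)(F)[C:2]#[CH:3]>>O=C[C:9]1(C=O)[S:8][O:5][CH:3]=[C:2]1C(F)(F)F`. C9 carries two formyl groups, S8 stands between C9 and O5, C2 carries the trifluoromethyl group and C3 a hydrogen. Two bonds form, C9-C2 and O5-C3. C9-S8 drops to a single bond, and C2-C3 is drawn triple on the left and double on the right.

The step drawn here, read from left to right, is a 1,3-dipolar cycloaddition of a sulfine (a thiocarbonyl oxide) to an alkyne.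

How high is the saddle point of this step, in which kind of energy, and counted from where? What follows is electronic energy at ωB97M-V/def2-TZVP on geometries from B3LYP-D3(BJ)/def2-SVP in the gas phase, with each barrier counted from the separated molecules, wherever nothing else is named. On that convention the step has a barrier of 20.2 kcal/mol at ωB97M-V/def2-TZVP//B3LYP-D3(BJ)/def2-SVP in the gas phase, in electronic energy, above the separated molecules.

Zero-point energy comes in first, and the step then shows a barrier of 20.9 kcal/mol at ωB97M-V/def2-TZVP//B3LYP-D3(BJ)/def2-SVP in the gas phase, in electronic energy with zero-point energy, above the separated molecules. The barrier, counted from the separated molecules, moves by 0.7 kcal/mol when electronic energy with zero-point energy takes the place of electronic energy at B3LYP-D3(BJ)/def2-SVP in the gas phase: the two values count as about the same.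

Enthalpy is the next kind. The enthalpy of activation is the difference in enthalpy between the saddle point and its starting point, which takes in the zero-point energy, the thermal energy of the molecules and the pressure-volume term. The calculation arrives at a barrier of 20.5 kcal/mol at ωB97M-V/def2-TZVP//B3LYP-D3(BJ)/def2-SVP in the gas phase, in enthalpy, above the separated molecules. The barrier, counted from the separated molecules, moves by 0.3 kcal/mol when enthalpy takes the place of electronic energy at B3LYP-D3(BJ)/def2-SVP in the gas phase: the two values count as about the same.

Free energy follows, and the step stands at a barrier of 32.7 kcal/mol at ωB97M-V/def2-TZVP//B3LYP-D3(BJ)/def2-SVP in the gas phase, in free energy (harmonic, 1 atm), above the separated molecules. The barrier, counted from the separated molecules, rises by 12.5 kcal/mol when free energy (harmonic, 1 atm) takes the place of electronic energy at B3LYP-D3(BJ)/def2-SVP in the gas phase. The treatment of the low modes is the next choice, and it brings a barrier of 33.9 kcal/mol at ωB97M-V/def2-TZVP//B3LYP-D3(BJ)/def2-SVP in the gas phase, in free energy (low modes after Grimme, 1 atm), above the separated molecules. The standard state is the remaining choice, with a barrier of 30.8 kcal/mol at ωB97M-V/def2-TZVP//B3LYP-D3(BJ)/def2-SVP in the gas phase, in free energy (harmonic, 1 M), above the separated molecules on the one treatment and a barrier of 32.0 kcal/mol at ωB97M-V/def2-TZVP//B3LYP-D3(BJ)/def2-SVP in the gas phase, in free energy (low modes after Grimme, 1 M), above the separated molecules on the other.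

The zero is a choice as well. A second starting point gives the step a barrier of 24.8 kcal/mol at ωB97M-V/def2-TZVP//B3LYP-D3(BJ)/def2-SVP in the gas phase, in electronic energy, above the complex of the two partners. The same zero serves for a barrier of 23.9 kcal/mol at ωB97M-V/def2-TZVP//B3LYP-D3(BJ)/def2-SVP in the gas phase, in enthalpy, above the complex of the two partners and for a barrier of 27.4 kcal/mol at ωB97M-V/def2-TZVP//B3LYP-D3(BJ)/def2-SVP in the gas phase, in free energy (harmonic, 1 atm), above the complex of the two partners.

How far apart do the two zeros lie? Counted from the complex of the two partners the barrier in electronic energy at B3LYP-D3(BJ)/def2-SVP in the gas phase is 7.3 kcal/mol higher than counted from the separated molecules. Keep basis-set superposition in mind: with a double-zeta basis, partners that sit close use each other's basis functions, so the complex and the saddle point both come out a few kcal/mol too low relative to the separated molecules.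

Where does the step lead? The step has a -50.7 kcal/mol reaction energy at ωB97M-V/def2-TZVP//B3LYP-D3(BJ)/def2-SVP in the gas phase, in electronic energy, between the minima at the two ends of the path. It also has a -57.6 kcal/mol reaction energy at B3LYP-D3(BJ)/def2-SVP in the gas phase, in electronic energy, between the minima at the two ends of the path.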